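Looking at the two structures on the board, the forecaster thought at once of a ring closure in which both new bonds would be made in one go. Let us write down what we have before we follow that reasoning. As drawn, partner A is `C/[CH:6]=[CH:2]/[CH:1]=[CH:9]/C#N`, which bears C1, C2, C6 and C9, and partner B is `N#C/[CH:8]=[CH:5]/Cl`, which bears C5 and C8. In partner A a methyl group sits on C6 and a cyano group on C9, with C2 and C1 between them. In partner B the chlorine sits on C5 and the cyano group on C8. The product `C[C@@H:6]1[CH:2]=[CH:1][C@H:9](C#N)[C@@H:8](C#N)[C@@H:5]1Cl` is a six-membered carbocycle. To get there, C6-C5 forms and C9-C8 forms. C6-C2 drops to a single bond, and so do C1-C9 and C5-C8. C2-C1 rises to a double bond.

Now the forecast. The forecaster reasoned that the two partners would be poorly matched electronically, since each of them carries a cyano group. It reasoned that the methyl group on C6 would be only a mild donor. The stabilisation between the partners at the saddle point should therefore be weak, and the forecaster expected the barrier to sit above that of the simple parent reactions. It thought that the substituents on all four reacting ends would push the barrier up further.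

On the two new bonds, the forecaster argued that C5 should be the electrophilic end of partner B. It mistook C6 for the nucleophilic end of partner A, reasoning that the cyano group on C9 would drain density from that terminus, when in fact that group acts through conjugation to make C6 the electrophilic end. The forecaster concluded that C6-C5 would be the shorter contact at the saddle point and that C9-C8 would be the longer one. Both contacts were expected to be longer than a finished single bond, and the forecaster inferred that the transition state would be central along the path.

We turn to the calculation, geometry before energy. The saddle point is an exo arrangement in which the reacting atoms form a ring of six, and it carries a single imaginary frequency of 490i cm-1. The optimised structure has C6-C5 at 2.10 Å at the transition state. On this contact, the forecast of 2.15 Å for C6-C5 is 0.05 Å longer than the calculated value and counts as a hit. The other contact appears as C9-C8 at 2.37 Å. The forecast of 2.35 Å for C9-C8 is 0.02 Å shorter than the calculated value and counts as a hit. For scale, we note C6-C5 at 1.53 Å at the product end of the path and C9-C8 at 1.56 Å.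

How far have the bonds come by then? A word on definitions is needed here: the bond orders are of Wiberg's kind, in the IAO basis and the charges are IAO charges, at B3LYP-D3(BJ)/def2-SVP. With that settled, C6-C5 stands at 44% of its change in bond order at the transition state, and C9-C8 stands at 31% of its change in bond order. We can also write on the board that the two forming bonds have made 37% of their change in bond order on average. As to where the saddle point lies along the path, the blind forecast that the transition state would be central does not hold: the saddle point is early.

What does each partner pay to reach this shape? For the energies we fix one convention: what follows is electronic energy at ωB97M-V/def2-TZVP on geometries from B3LYP-D3(BJ)/def2-SVP in the gas phase wherever nothing else is named, with each barrier counted from the separated molecules. The decomposition says that the 21.7 kcal/mol of electronic energy to distort partner A, the 13.7 kcal/mol of electronic energy to distort partner B and the electronic interaction energy of -19.8 kcal/mol between them add up to the barrier of 15.6 kcal/mol in electronic energy above the separated molecules at B3LYP-D3(BJ)/def2-SVP in the gas phase. The frontier orbitals belong beside this, and there the gap from the HOMO of partner B to the LUMO of partner A at B3LYP-D3(BJ)/def2-SVP, 5.6 eV, is larger than the gap from the HOMO of partner A to the LUMO of partner B at B3LYP-D3(BJ)/def2-SVP, 4.8 eV.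

The product side comes next, where we find a -39.4 kcal/mol reaction energy in electronic energy between the separate, relaxed molecules of the two sides at ωB97M-V/def2-TZVP//B3LYP-D3(BJ)/def2-SVP in the gas phase. That leaves the height of the climb itself. The computed profile yields a barrier in electronic energy above the separated molecules at ωB97M-V/def2-TZVP//B3LYP-D3(BJ)/def2-SVP in the gas phase that comes to 21.8 kcal/mol. Against this figure, the blind forecast of 27.0 kcal/mol for the barrier in electronic energy above the separated molecules at ωB97M-V/def2-TZVP//B3LYP-D3(BJ)/def2-SVP in the gas phase lies 5.2 kcal/mol over the calculated value.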